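`CC[N-:3]/[N+:7](C)=[N:8]/C.Br[C:5]#[CH:4]>>CC[N:3]1[N:7](C)[N:8](C)[CH:4]=[C:5]1Br`

`CC[N-:3]/[N+:7](C)=[N:8]/C.C[C:5]#[CH:4]>>CC[N:3]1[N:7](C)[N:8](C)[CH:4]=[C:5]1C`

The two reactions shown share their class: either one, taken from left to right as drawn, is a 1,3-dipolar cycloaddition of an azimine to an alkyne.

Both reactions share one partner on the left-hand side, the azimine, an open chain of three nitrogen atoms: N3 carries an ethyl group and a formal negative charge, N7 a methyl group and a formal positive charge, and N8 a methyl group. The other molecule on the left-hand side is an alkyne, with C4 carrying hydrogen and C5 the one group that is changed: a bromine atom in the bromo member, a methyl group in the methyl member. On the right-hand side of each reaction stands one neutral molecule, a ring of five atoms running N3, N7, N8, C4, C5. Two bonds are new on that side, N8-C4 and N3-C5. None of the bonds of the left-hand side is gone: N8-N7 drops to a single bond, and C4-C5, a triple bond on the left-hand side, is a double bond on the right-hand side. The formal charges on N3 and N7 are absent from the ring. The changed group stands on C5 on both sides, directly on an atom whose bonds change; on the right-hand side, C5 is the ring atom bonded to N3 and C4.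

The four reaction energies are electronic energies, computed at B3LYP-D3(BJ)/def2-SVP; for both members the reaction energy is taken between the separate, relaxed molecules of the two sides, right-hand side less left-hand side; reactants and products keep their gas-phase structures, and the solvent model is applied to these in a single-point calculation; reaction energies are ranked with their signs, the more negative being the lower, and not ranked at 1.0 kcal/mol or less apart.

For the reaction energy in the gas phase the calculation returns -60.1 kcal/mol for the bromo member and -53.5 kcal/mol for the methyl member; the bromo member's reaction energy is the lower of the two, by 6.6 kcal/mol.

The bromo member's reaction energy in a conductor-like polarizable continuum model of toluene amounts to -57.4 kcal/mol, the methyl member's to -50.4 kcal/mol; the bromo member's reaction energy is the lower of the two, by 7.0 kcal/mol.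

Subtracting the bromo member's reaction energy from the methyl member's gives the energy of a formal exchange: the methyl member's reaction forwards, the bromo member's backwards.

The step from the gas phase to the conductor-like model of toluene changes the reaction energy of the bromo member by +2.7 kcal/mol and that of the methyl member by +3.1 kcal/mol; with its sign, the difference is +6.6 kcal/mol before and +7.0 kcal/mol after the change, 0.4 kcal/mol apart.

For 570 pairs from 377 reactions of the class, one reaction energy shifts by 3.7 kcal/mol and a pair's difference by 0.8 kcal/mol (median sizes); in eight pairs out of ten the difference changes by 1.7 kcal/mol at most; a lower member is named in the gas phase in 447 pairs; in the conductor-like model of toluene that member stays lower in 423, gives way in none, and the call is too close in 24; this pair was itself counted.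

If the pair is a new one of this class, take the difference in the conductor-like model of toluene to be its value in the gas phase: within 1.7 kcal/mol of that value eight times out of ten; the lower member stays the lower in 423 of 447 pairs that can be ranked; for a single reaction energy the median shift is 3.7 kcal/mol, two times the difference's 0.8 kcal/mol or more; whether the continuum model is right in itself, these counts do not say.

This pair's own difference changes by 0.4 kcal/mol between the two settings, within the rule's 1.7 kcal/mol; the bromo member stays the lower member, in the gas phase and in the conductor-like model of toluene.

How often such an estimate holds was counted on some computed cases of the class; for further cases it may hold less often.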